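`O[C@H]1[C@@H](O[C@H](CO)[C@H]1O)n1c2c(nc1)c(NOC)nc(C#[C:3][C@H:1]1[CH2:2][CH2:4][CH2:5][CH2:8][C@H:7]1[OH:6])n2`

The groups next to the moving part are an alkyne on C1, with C3 as its first carbon, and a hydroxyl on C7, with O6 as its oxygen. Out past the alkyne lie a purine, its methoxyamino arm and a ribose.

`O[C@H]1[C@@H](O[C@H](CO)[C@H]1O)n1c2c(nc1)c(NOC)nc(C#[C:3][C@H:1]1[CH2:2][CH2:4][CH2:5][CH2:8][C@H:7]1[OH:6])n2`

The moving part is the ring C1-C2-C4-C5-C8-C7, and my two groups hang on neighbouring ring atoms, with C1-C7 as the bond between them. The step is a cyclohexane ring passing out of its chair. Keep this in view for the rest of these notes: only the ring's shape changes, with no bond made or broken. The geometries and energies were computed with OrbMol v2, which is a neural network potential. The ring begins as a chair and ends as a twist-boat. In the chair, C3 on C1 is equatorial and O6 on C7 is axial. A chair with an axial group need not be the lower of the ring's two chairs.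

The forecaster started from the parent ring, as only two substituents sat on neighbouring atoms, and took the usual cost of reaching the crest and the usual product energy as a baseline. It treated the alkyne as a slim rod, with the nucleoside end far away and acting as a spectator. It thought the axial hydroxyl suffered mild crowding from the axial hydrogens on its face, and that distorting the ring eased this, taking a little off both crest and product. Against that, it noted that the hydroxyl hydrogen could lean toward the triple bond at the start, and that opening the dihedral between C3 and O6 might lose some of that weak attraction, though the twist-boat could keep a gauche-like arrangement with the hydroxyl rotating to compensate. Eclipsing at the crest seemed little touched by such small substituents. It concluded that these effects nearly cancelled, leaving both barrier and product just below the parent values.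

Now the calculation. Gas-phase electronic energy is meant, counted from the starting form, unless noted. The ring has to climb a barrier of 11.2 kcal/mol in electronic energy. The barrier comes from a single initial conformer. On the barrier in electronic energy the forecaster named 10.2 kcal/mol, which is 1.0 kcal/mol too low. The thermal treatment yields 11.4 kcal/mol as the free energy of activation at 298 K (low modes treated after Grimme). The second minimum sits 6.1 kcal/mol above the first in electronic energy. For end minus start in electronic energy the guess stood at 5.0 kcal/mol, 1.1 kcal/mol too low. The potential aims to copy ωB97M-V/def2-TZVPD. The twist-boat then faces a return barrier of 5.1 kcal/mol in electronic energy. The free energy of the step at 298 K comes to 6.2 kcal/mol. The ring's puckering amplitude reads 0.57 Å at the top of the barrier, against 0.57 Å in the chair and 0.77 Å in the twist-boat. The step ends short of the opposite chair, which was left out.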